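Begin at the reactant end of the path, before any bond has started to change. What stands there is one open chain of six carbons with a benzene ring at one end, and the step from it to its product is drawn as `Clc1ccc(/[CH:6]=[CH:8]/[CH:5]=[CH:2]\[CH:4]=[CH2:3])cc1>>Clc1ccc([C@@H:6]2[CH2:3][CH:4]=[CH:2][CH:5]=[CH:8]2)cc1`.

The step drawn here, read from left to right, is a 6 pi electrocyclic ring closure.

Which atoms make up the chain, and in what sequence? Reading from the methylene end, the carbons run C3, C4, C2, C5, C8, C6. Three double bonds lie along this chain: C3-C4, C2-C5 and C8-C6. Between them stand two single bonds, C4-C2 and C5-C8. The middle double bond, C2-C5, is drawn cis, with C4 and C8 on one side of it. The double bond at the aryl end, C8-C6, is drawn trans, with C5 and the benzene ring on opposite sides.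

What does the product look like? It is a closed ring of six carbons, with the benzene ring attached at C6. The ring runs C6, C3, C4, C2, C5, C8 and back to C6. Its two double bonds are C4-C2 and C5-C8.

Which bonds change between the two structures? One bond forms: C3-C6, a new bond joining the two ends of the chain, and it closes the ring. No bond breaks. All five bonds of the chain change their order. C3-C4 drops to a single bond, C2-C5 drops to a single bond, and C8-C6 drops to a single bond. C4-C2 rises to a double bond, and C5-C8 rises to a double bond.

What do the reacting atoms bear? The two atoms that join are unlike. C3 is a methylene end, with two hydrogens and no other group. C6 bears one hydrogen and the para-chlorophenyl group, bonded directly through a ring carbon. The four inner atoms, C4, C2, C5 and C8, each bear one hydrogen and no group, and C8 is the atom next to the substituted end. The chlorine stands on the benzene ring opposite the carbon bonded to C6, and it is bonded to none of the reacting atoms.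

What becomes of the two ends in the product? C3 remains a methylene, now held by single bonds to C4 and C6. C6 holds four single bonds, to hydrogen, C3, C8 and the benzene ring, and it is a stereocentre, drawn with one configuration.

Energies are electronic, at B3LYP-D3(BJ)/def2-SVP in the gas phase, counted from the minimum at the reactant end of the path; how far a bond has come means the share made of its change in Wiberg bond order between the path's two ends.

The step has a barrier of 18.9 kcal/mol and a reaction energy of -19.2 kcal/mol.

At the saddle point C3-C6 measures 2.28 Å (bond order 0.40).

The 174 steps of its class, computed alike, have a median of 40% for how far the forming bond has come at the saddle point, and eight of ten lie between 37% and 41%; here it is 39%: this step lies inside that span.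

Cut in two at their median reaction energy, -22.7 kcal/mol, these steps part so: the more downhill half has its saddle points at a median of 41%, the other half at 39%: in this class the two halves do not part clearly; this step is of the less downhill half.

Its class beside two others computed alike, in the order of their median reaction energies; each gives that median and the median of how far the bonds have come at the saddle points: 410 steps of the kind a 1,3-dipolar cycloaddition of a nitrile sulfide to an alkene: -33.6 kcal/mol, 27%; this step's own class, 174 steps: -22.7 kcal/mol, 40%; 67 steps of the kind a [1,7]-sigmatropic hydrogen shift: -3.7 kcal/mol, 49%. At the more reliable ωB97M-V/def2-TZVP the median reaction energy for the 1,3-dipolar cycloaddition of a nitrile sulfide to an alkene would be about -44 kcal/mol in place of -33.6 kcal/mol.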